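Start with the drawing, `CO[C:2]([C:7](C)=[CH2:3])=[CH2:9].FC[CH:6]=[O:8]>>CO[C:2]1=[C:7](C)[CH2:3][C@H:6](CF)[O:8][CH2:9]1`. The diene `[CH2:3]=[C:7](C)[C:2](=[CH2:9])OC` carries a methoxy group on C2 and a methyl group on C7. It meets the aldehyde `[O:8]=[CH:6]CF`, whose C6 bears a fluoromethyl group. The other member of the pair uses the diene `[CH2:3]=[C:7](C)[C:2](=[CH2:9])C(=O)OC`, with a methoxycarbonyl group on C2, and differs in nothing else.

Which bonds must form? C3-C6 joins one diene end to the carbonyl carbon, and C9-O8 joins the other diene end to the carbonyl oxygen, closing a six-membered ring. In the same step C7-C2 rises to a double bond, while C2-C9, C3-C7 and C6-O8 drop to single bonds. C2 makes neither new bond, and it stands right next to C9.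

What should the group on C2 do to the barrier? The forecaster reasoned that the lone pair of the methoxy group would raise the occupied orbital of the diene. It expected the methoxycarbonyl group to withdraw density and make the diene a poorer partner for the aldehyde. The forecaster thought the strongest effect of the methoxy group would fall on C9, and that this would temper its benefit. The forecaster concluded that the methoxy member would have the lower barrier, and it guessed a figure for the gap.

The setting, unless another is named: electronic energy, ωB97M-V/def2-TZVP//B3LYP-D3(BJ)/def2-SVP, the gas phase, with a barrier measured from the separated molecules. The members are compared by their exo transition states, and the endo ones are left out. On the order of the two members, the blind forecast that the methoxy member would have the lower barrier does not hold: the barrier in electronic energy above the separated molecules at ωB97M-V/def2-TZVP//B3LYP-D3(BJ)/def2-SVP in the gas phase for the methoxycarbonyl member, 19.1 kcal/mol, is lower than that for the methoxy member, 26.1 kcal/mol. The blind forecast of 4.0 kcal/mol for the gap by which the methoxy member would lie below the other, both barriers taken in electronic energy above the separated molecules at ωB97M-V/def2-TZVP//B3LYP-D3(BJ)/def2-SVP in the gas phase, came out 11.0 kcal/mol too large.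

In the calculation, going from methoxy to methoxycarbonyl on C2, the barrier in electronic energy above the separated molecules at ωB97M-V/def2-TZVP//B3LYP-D3(BJ)/def2-SVP in the gas phase of the methoxycarbonyl member lies 7.0 kcal/mol below that of the methoxy member. A second pair of barriers stands beside these: the barrier in electronic energy above the separated molecules at B3LYP-D3(BJ)/def2-SVP in the gas phase for the methoxycarbonyl member, 12.7 kcal/mol, is lower than that for the methoxy member, 19.3 kcal/mol.

What differs at the two transition states? By bond order is meant the Wiberg bond order in the IAO basis, at B3LYP-D3(BJ)/def2-SVP. C9 stands next to C2, and the bond to ask about at once is C9-O8. The two members are about the same in the mean share of their change in bond order that the two forming bonds have made and the share of its change in bond order that C9-O8 has made, all at the transition state.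

That leaves C3-C6, at the other end of the diene. The share of its change in bond order that C3-C6 has made at the transition state of the methoxy member, 53%, is larger than that at the transition state of the methoxycarbonyl member, 42%. At the transition state of the methoxy member, C3-C6 is further along than C9-O8.

How evenly do the two forming bonds change? The synchronicity at the transition state of the methoxy member, 0.71, is smaller than that at the transition state of the methoxycarbonyl member, 0.89.

Where does each step end? The drawn product has a double bond between C2 and C7, with the varied group on C2. The reaction energy in electronic energy between the separate, relaxed molecules of the two sides at ωB97M-V/def2-TZVP//B3LYP-D3(BJ)/def2-SVP in the gas phase for the methoxy member, -25.7 kcal/mol, is higher than that for the methoxycarbonyl member, -34.5 kcal/mol.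

Does the share of its change that C3-C6 has made go along with the barrier here?

In this pair the lower barrier in electronic energy above the separated molecules at ωB97M-V/def2-TZVP//B3LYP-D3(BJ)/def2-SVP in the gas phase goes with the smaller share of its change in bond order that C3-C6 has made at the transition state.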